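`CC[C@:5]1(c2ccccn2)[CH2:2][C:4](=O)[O:1]1`

Notes to self on this step. C5 carries an ethyl group and a pyridine ring, joined through the ring carbon next to the pyridine nitrogen, and it is drawn as a stereocentre. Its other two neighbours are C2, a methylene carbon, and O1. C4 is bonded to both C2 and O1, and it carries a carbonyl oxygen outside the ring. The reaction as drawn: `CC[C@:5]1(c2ccccn2)[CH2:2][C:4](=O)[O:1]1>>CC[C:5](c1ccccn1)=[O:1].O=[C:4]=[CH2:2]`. As drawn, from left to right, this step is a [2+2] cycloreversion of a beta-lactone to a ketene and a carbonyl compound.

The left side is one molecule, `CC[C@]1(c2ccccn2)CC(=O)O1`, and its ring is four-membered. The right side is two molecules. One is the ketone `CC[C:5](c1ccccn1)=[O:1]`, with C5 as its carbonyl carbon and O1 as its carbonyl oxygen; the ethyl group and the pyridine ring sit on that carbon. The other is ketene, `O=[C:4]=[CH2:2]`, with C2 as its methylene end and C4 as the carbon between C2 and the oxygen. C2-C5 breaks. O1-C4 breaks. C2-C4 rises to a double bond, and C5-O1 rises to a double bond. Every bond on the right joins atoms that are already bonded on the left. On the right C5 has three neighbours, so the stereocentre is gone.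

By reaction energy is meant the difference between the separate, relaxed molecules of the two sides; the comparison is of electronic energies in the gas phase; both levels are run on one set of geometries, from B3LYP-D3(BJ)/def2-SVP. From B3LYP-D3(BJ)/def2-SVP to B3LYP-D3(BJ)/def2-TZVP this step's reaction energy goes from 26.9 kcal/mol to 21.6 kcal/mol: the reaction energy shifts by -5.3 kcal/mol. Among the 167 steps counted for this class, the shift has its median at -5.9 kcal/mol; -7.3 kcal/mol to -5.4 kcal/mol holds eight of ten; this step is among those counted and lies over that span. Given a further step of the class, take 5.9 kcal/mol off its reaction energy at B3LYP-D3(BJ)/def2-SVP to estimate the one at B3LYP-D3(BJ)/def2-TZVP, allowing 1.4 kcal/mol, as far as that span reaches from the median; what the margin covers is the shift's spread among the counted steps, not the error of either level. On this step: 26.9 kcal/mol less 5.9 kcal/mol gives 21.0 kcal/mol; at B3LYP-D3(BJ)/def2-TZVP the calculation gives 21.6 kcal/mol, a gap of 0.6 kcal/mol, inside the margin; since the margin is the span's longer side, a step beyond the end nearer the median can still lie inside it.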